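`Brc1ccc([C:9]2(c3ccc(Br)cc3)[N:6]=[N:7][CH2:1][S:4]2)cc1`

Bonds to make and break, by label: C1-N7 and N6-C9, both read off `Brc1ccc([C:9]2(c3ccc(Br)cc3)[N:6]=[N:7][CH2:1][S:4]2)cc1>>Brc1ccc([C-:9](c2ccc(Br)cc2)[S+:4]=[CH2:1])cc1.[N:6]#[N:7]`.

The step drawn here, read from left to right, is a loss of dinitrogen from a 2,5-dihydro-1,3,4-thiadiazole to a reactive thiocarbonyl ylide, which goes on to a thiirane in the Barton-Kellogg olefination.

Start with the reactant, `Brc1ccc([C:9]2(c3ccc(Br)cc3)[N:6]=[N:7][CH2:1][S:4]2)cc1`. It is a five-membered ring of C9, N6, N7, C1 and S4. C9 is the ring carbon between S4 and N6, and it carries two para-bromophenyl groups. C1 is a methylene carbon between N7 and S4, with two hydrogens. N6 and N7 are joined by a double bond, and S4 is the ring's only sulfur, with single bonds to C1 and C9.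

Both bonds to go sit on the nitrogen pair: C1-N7 breaks on one side of it and N6-C9 breaks on the other. Nothing new is drawn between atoms that were apart in the reactant. With those two bonds gone the ring is open, and N6 and N7 are bonded only to each other. N7-N6 rises to a triple bond in the product `N#N`. The other product, `[CH2:1]=[S+:4][C-:9](c1ccc(Br)cc1)c1ccc(Br)cc1`, has the connectivity C1 to S4 to C9. C1-S4 rises to a double bond, S4 carries a formal positive charge and C9 a formal negative charge. That negative carbon has three bonds drawn: one to S4 and one to each aryl ring.

Barriers are told in electronic energy, at B3LYP-D3(BJ)/def2-SVP; the geometries are those optimised in the gas phase, and a solvent model enters by single-point energies on them; barriers are heights above the reactant at its lowest located minimum. This step has a barrier of 20.8 kcal/mol in a conductor-like polarizable continuum model of acetonitrile and one of 21.7 kcal/mol in the SMD (solvation model based on density) continuum model of acetonitrile, a shift of +0.9 kcal/mol with the change of model. Looking at all 33 counted steps of this class, the shifts centre on a median of +0.9 kcal/mol, with eight of ten inside +0.4 kcal/mol to +1.2 kcal/mol; this step is one of the counted; it lies within that span. Turning to a further step of this class, add 0.9 kcal/mol to its barrier in the conductor-like model of acetonitrile to estimate the one in the SMD model of acetonitrile, the margin being 0.5 kcal/mol, the farthest that the span runs from its median; the margin speaks of the shift alone and leaves open whether either model is right; at 0.5 kcal/mol the margin is over half of the median's 0.9 kcal/mol: the rule says which way the barrier shifts rather than how far. For the step at hand, 20.8 kcal/mol plus 0.9 kcal/mol gives 21.7 kcal/mol, the very value computed in the SMD model of acetonitrile, to the tenth; the barrier in the conductor-like model of acetonitrile, left as it is, lies 0.9 kcal/mol from the value computed in the SMD model of acetonitrile.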